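The propanoyl member: `CCC(=O)[C@H:9]1[CH2:6][C:8](C(F)(F)F)=[N:2]1>>CCC(=O)/[CH:9]=[N:2]/[C:8](C(F)(F)F)=[CH2:6]`

The 4-pyridyl member: `FC(F)(F)[C:8]1=[N:2][C@@H:9](c2ccncc2)[CH2:6]1>>FC(F)(F)[C:8](/[N:2]=[CH:9]/c1ccncc1)=[CH2:6]`

Read from left to right, both reactions drawn here are of one class: each is a four-electron ring opening of a 1-azetine.

Both reactions share one ring and one set of bond changes. Each reactant is a four-membered ring of N2, C8, C6 and C9, with a double bond between C8 and N2. C8 carries a trifluoromethyl group, C6 is a methylene carbon, and C9 carries one hydrogen and the group that differs. In the propanoyl member and the 4-pyridyl member alike, one bond breaks, C6-C9, and no new bond forms. C6-C8 rises to a double bond, N2-C9 rises to a double bond, and C8-N2 drops to a single bond. The one changed group stands on C9, directly on an atom of the breaking bond. In the propanoyl member it is a three-carbon acyl chain, joined to C9 through its carbonyl carbon. In the 4-pyridyl member it is a pyridine ring, joined to C9 through the ring carbon opposite the ring nitrogen. Each product is an open chain running from the methylene end C6 through C8 and N2 to C9, with the trifluoromethyl group still on C8 and the changed group still on C9.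

A barrier means, for both members, the height above the reactant at its lowest located minimum; a gap is called only where it is larger than 1.0 kcal/mol; every barrier below is an electronic energy in the gas phase; the energies at both levels rest on the geometries optimised at B3LYP-D3(BJ)/def2-SVP. The barriers at B3LYP/def2-SVP are 31.8 kcal/mol for the propanoyl member and 27.0 kcal/mol for the 4-pyridyl member: the 4-pyridyl member has the lower one, by 4.8 kcal/mol. At B3LYP-D3(BJ)/def2-SVP the calculation gives 31.7 kcal/mol for the propanoyl member and 27.2 kcal/mol for the 4-pyridyl member, a gap of 4.5 kcal/mol with the 4-pyridyl member as the lower. Set against B3LYP/def2-SVP, B3LYP-D3(BJ)/def2-SVP moves the propanoyl member's barrier by -0.1 kcal/mol and the 4-pyridyl member's by +0.2 kcal/mol; with its sign, as the 4-pyridyl member's barrier less the propanoyl member's, the gap reads -4.8 kcal/mol and then -4.5 kcal/mol: a move of 0.3 kcal/mol. For the 399 pairs counted in this class, which 336 reactions make up, the sizes of the moves have these medians: 0.3 kcal/mol for a barrier, 0.2 kcal/mol for a gap; for eight of ten gaps the move is 0.8 kcal/mol or less; 266 of the pairs have a gap that is called at B3LYP/def2-SVP: at B3LYP-D3(BJ)/def2-SVP the order is kept in 254 of these, turned round in none and too close to call in 12; this pair is one of those counted. As for a further pair of this class, take the gap at B3LYP/def2-SVP as the estimate of the gap at B3LYP-D3(BJ)/def2-SVP, usually to within 0.8 kcal/mol; a barrier by itself moves by 0.3 kcal/mol in the median, more than a gap (0.2 kcal/mol) but less than twice as far; what is counted is how the change of level carries through a pair, not the error of either level. Here the gap moves by 0.3 kcal/mol and so lies within the 0.8 kcal/mol that eight of ten keep; and the order stands: the lower barrier is the 4-pyridyl member's at B3LYP/def2-SVP and at B3LYP-D3(BJ)/def2-SVP.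

How often such an estimate holds was counted on some computed cases of the class; for further cases it may hold less often.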